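How high is the barrier of this one step? As drawn: `O=c1cc(/C=C/C(c2ccc(F)cc2)=O)[nH][c:4]c1OC[CH:1]=[CH2:3]>>c1c(ccc(c1)F)C(/C=C/c1cc(=O)c2[c:4]([C@@H:1](CO2)[CH2:3])[nH]1)=O`.

Reading the drawing first. In the reactant, C4 is a ring carbon with an open valence and no hydrogen. On one side it has the ring nitrogen, which bears a hydrogen, and on the other the ring carbon that carries the ether oxygen. That oxygen holds an allyl group, whose double bond is C3-C1, with C1 the inner carbon and C3 the terminal methylene. The chain with the ketone and the fluorinated benzene ring stands on the other side of the nitrogen. One bond forms, C1-C4, and nothing breaks. C3-C1 drops to a single bond, and in the product C3 carries the open valence. The new ring in the product holds five atoms, oxygen among them. What happens here is an attack of an aryl radical on an allyl group that makes a five-membered ring.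

Two things to pin down about the transition state. How long is the new bond there? And how long is the old double bond there, set beside both sides of the step? The optimised structure shows C1-C4 measuring 2.33 Å in the transition state. For C3-C1, the three structures give C3-C1 measuring 1.32 Å in the path's first minimum, a C3-C1 distance of 1.34 Å at the saddle point and a C3-C1 distance of 1.48 Å at the product end. The new ring bond comes with C1-C4 at 1.51 Å at the path's end.

Now the energies: gas-phase electronic energy is meant, counted from the starting minimum. The energies and structures were computed with a neural network potential named OrbMol v2. The climb comes out as a 2.7 kcal/mol barrier. And where does the product lie? The step has a reaction energy of -32.4 kcal/mol, between the minima at either end. One starting conformer lies behind the barrier. The potential mimics ωB97M-V/def2-TZVPD.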